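`Cl[C:1]([CH:4]=[CH2:8])=[CH2:2].CC(C)C(=O)[CH:3]=[CH2:5]`

Chlorine sits on C1, and C1 also carries the methylene end C2 and the vinyl carbon C4. C4 is double-bonded to C8. On the other molecule the carbonyl group sits on C3, an isopropyl group sits on that carbonyl, and C3 is double-bonded to the methylene end C5.

I write the step down as drawn: `Cl[C:1]([CH:4]=[CH2:8])=[CH2:2].CC(C)C(=O)[CH:3]=[CH2:5]>>CC(C)C(=O)[C@@H:3]1[CH2:2][C:1](Cl)=[CH:4][CH2:8][CH2:5]1`.

As drawn, from left to right, this step is a Diels-Alder reaction.

I read the bonds across the arrow. C8-C5 forms and C2-C3 forms, so a six-membered ring closes. C4-C1 rises to a double bond. C8-C4 drops to a single bond, C1-C2 drops to a single bond, and C5-C3 drops to a single bond. The chlorine stays on C1.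

Now I retell what a forecaster made of these structures. From the structures one would expect the ketone to withdraw electron density from its carbon-carbon double bond. The forecaster reasoned that this should activate the double bond. It thought the chlorine would mildly deactivate the diene by induction. The forecaster concluded that the step should be moderately activated overall. The forecaster reasoned that two pi bonds would become two sigma bonds. It expected a strongly exothermic step.

Now I need a height, so I fix the convention. Unless something else is named, barriers are counted from the separated molecules and given in electronic energy, in the gas phase, at ωB97M-V/def2-TZVP//B3LYP-D3(BJ)/def2-SVP. The saddle point I am climbing to is endo, with the ketone's carbonyl group s-cis to the reacting C5-C3 double bond. In the calculation the step has a barrier that comes to 15.4 kcal/mol in electronic energy above the separated molecules at ωB97M-V/def2-TZVP//B3LYP-D3(BJ)/def2-SVP in the gas phase. The blind forecast of 17.5 kcal/mol for the barrier in electronic energy above the separated molecules at ωB97M-V/def2-TZVP//B3LYP-D3(BJ)/def2-SVP in the gas phase came out 2.1 kcal/mol too high.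

I go on from that number one kind of energy at a time. Here I write down a barrier that comes to 17.3 kcal/mol in electronic energy with zero-point energy above the separated molecules at ωB97M-V/def2-TZVP//B3LYP-D3(BJ)/def2-SVP in the gas phase. Going from electronic energy to electronic energy with zero-point energy at B3LYP-D3(BJ)/def2-SVP in the gas phase raises the barrier, counted from the separated molecules, by 1.9 kcal/mol.

At my next stop the calculation arrives at a barrier that comes to 16.5 kcal/mol in enthalpy above the separated molecules at ωB97M-V/def2-TZVP//B3LYP-D3(BJ)/def2-SVP in the gas phase.

Then I note a barrier that comes to 30.9 kcal/mol in free energy (harmonic, 1 atm) above the separated molecules at ωB97M-V/def2-TZVP//B3LYP-D3(BJ)/def2-SVP in the gas phase. Going from electronic energy to free energy (harmonic, 1 atm) at B3LYP-D3(BJ)/def2-SVP in the gas phase raises the barrier, counted from the separated molecules, by 15.5 kcal/mol. I swap the treatment of the low modes and record a barrier that comes to 31.5 kcal/mol in free energy (low modes after Grimme, 1 atm) above the separated molecules at ωB97M-V/def2-TZVP//B3LYP-D3(BJ)/def2-SVP in the gas phase.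

One choice remains. For dissolved molecules the standard state is a reference concentration of unit molarity. With the harmonic treatment I now have a barrier that comes to 29.0 kcal/mol in free energy (harmonic, 1 M) above the separated molecules at ωB97M-V/def2-TZVP//B3LYP-D3(BJ)/def2-SVP in the gas phase. With the Grimme treatment I end on a barrier that comes to 29.6 kcal/mol in free energy (low modes after Grimme, 1 M) above the separated molecules at ωB97M-V/def2-TZVP//B3LYP-D3(BJ)/def2-SVP in the gas phase. Going from electronic energy to free energy (low modes after Grimme, 1 M) at B3LYP-D3(BJ)/def2-SVP in the gas phase raises the barrier, counted from the separated molecules, by 14.2 kcal/mol.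

So much for the climb. Now I turn to where the step leads. The path closes with a reaction energy that comes to -38.0 kcal/mol in electronic energy between the minima at the two ends of the path at B3LYP-D3(BJ)/def2-SVP in the gas phase. The single-point level has a reaction energy that comes to -39.7 kcal/mol in electronic energy between the minima at the two ends of the path at ωB97M-V/def2-TZVP//B3LYP-D3(BJ)/def2-SVP in the gas phase. The separated molecules show a reaction energy that comes to -48.2 kcal/mol in electronic energy between the separate, relaxed molecules of the two sides at ωB97M-V/def2-TZVP//B3LYP-D3(BJ)/def2-SVP in the gas phase. As for the energy of the whole step, the blind forecast of -40.0 kcal/mol for the reaction energy in electronic energy between the separate, relaxed molecules of the two sides at ωB97M-V/def2-TZVP//B3LYP-D3(BJ)/def2-SVP in the gas phase came out 8.2 kcal/mol too high.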